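What barrier does this step have in two kinds of calculation, where does it stand among steps of its class, and what do I allow for on a next one: `CC(C)(c1ncco1)[C:6]#[CH:3].C[S:9][OH:7]>>CC(C)(c1ncco1)[C:6](=[CH2:3])[S@:9](C)=[O:7]`?

C3-H7 and C6-S9 are the bonds to be made, and O7-H7 is the bond to be broken. As drawn, from left to right, this step is a syn addition of a sulfenic acid to an alkyne over five centres, giving the vinyl sulfoxide. The alkyne is `[CH:3]#[C:6]C(C)(C)c1ncco1`. C3 is its terminal carbon and carries one hydrogen, and C6 is joined to a carbon that carries two methyl groups. That same carbon is attached to an oxazole, a ring of five atoms, at the ring carbon between the ring nitrogen and the ring oxygen. The sulfenic acid is `C[S:9][OH:7]`: S9 carries a methyl group and O7, and O7 carries H7. In the vinyl sulfoxide `[CH2:3]=[C:6]([S@:9](C)=[O:7])C(C)(C)c1ncco1`, C3 is a methylene end that bears the former H7, C6 bears S9, and C3-C6 is drawn as a double bond. S9 now bears a doubly bonded O7 and is drawn with a defined configuration.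

Geometries from B3LYP-D3(BJ)/def2-SVP; on them electronic energies in the gas phase, barriers from the separated molecules. -9.6 kcal/mol: by so much this step's barrier moves from B3LYP/def2-SVP, 13.8 kcal/mol, to B3LYP-D3(BJ)/def2-SVP, 4.2 kcal/mol. Computed alike, 338 steps of its class show a median move of -6.4 kcal/mol; between -9.1 kcal/mol and -5.1 kcal/mol fall eight of ten moves: this step lies under the lower end of that span. For a next step of this class computed alike, add the class's median to its barrier at B3LYP/def2-SVP and allow 2.7 kcal/mol either way for the barrier at B3LYP-D3(BJ)/def2-SVP: the sum lay that near in eight of ten or more of the steps counted. With nothing added this step's barriers at B3LYP/def2-SVP and at B3LYP-D3(BJ)/def2-SVP lie 9.6 kcal/mol apart; once the median is added the distance is 3.2 kcal/mol (the sum: 7.4 kcal/mol): outside the allowance. This step is one of the 338 steps counted.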